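`C[C@:1]1([N+](=O)[O-])[CH2:4][CH:6]=[N:7]1`

One bond has to break, C4-C1, and the reaction as drawn is this: `C[C@:1]1([N+](=O)[O-])[CH2:4][CH:6]=[N:7]1>>C/[C:1]([N+](=O)[O-])=[N:7]\[CH:6]=[CH2:4]`. Beside that break, C4-C6 rises to a double bond, N7-C1 rises to a double bond, and C6-N7 drops to a single bond. No new pair of atoms becomes bonded. The reactant is a ring of four atoms, and the methyl group and the nitro group both stand on one ring carbon. Both groups are still on C1 in the product, an open chain with C4 as a methylene end. The step drawn here, read from left to right, is a four-electron ring opening of a 1-azetine.

What has to be known before anyone says how hard this opening is? How high does the saddle point stand over the reactant, and in which kind of energy is that height counted? When somebody quotes "the barrier", which of several numbers is meant, and does that number move when vibrations enter? Energies are given in electronic energy at ωB97M-V/def2-TZVP//B3LYP-D3(BJ)/def2-SVP in the gas phase and a barrier is counted from the reactant at its lowest located minimum, unless something else is named.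

On that footing the ring opening has a barrier of 40.4 kcal/mol at ωB97M-V/def2-TZVP//B3LYP-D3(BJ)/def2-SVP in the gas phase, in electronic energy, above the reactant at its lowest located minimum. That figure holds the bare electronic energy, and a sceptic asks next what vibrations do to it. With zero-point energy included, the step has a barrier of 38.7 kcal/mol at ωB97M-V/def2-TZVP//B3LYP-D3(BJ)/def2-SVP in the gas phase, in electronic energy with zero-point energy, above the reactant at its lowest located minimum. What about enthalpy? The same saddle point then carries a barrier of 38.7 kcal/mol at ωB97M-V/def2-TZVP//B3LYP-D3(BJ)/def2-SVP in the gas phase, in enthalpy, above the reactant at its lowest located minimum. And does free energy tell another story? Here the step has a barrier of 38.7 kcal/mol at ωB97M-V/def2-TZVP//B3LYP-D3(BJ)/def2-SVP in the gas phase, in free energy (harmonic, 1 atm), above the reactant at its lowest located minimum.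

The soft vibrations still need a question of their own: is a harmonic oscillator a sound description of them? The treatment of low modes after Grimme gives each vibration an entropy between that of a harmonic oscillator and that of a free rotor, closer to the rotor the softer the vibration, while zero-point energy and enthalpy stay harmonic. With that treatment the step has a barrier of 38.7 kcal/mol at ωB97M-V/def2-TZVP//B3LYP-D3(BJ)/def2-SVP in the gas phase, in free energy (low modes after Grimme, 1 atm), above the reactant at its lowest located minimum.

One choice remains open, the standard state. Taken on the molar standard state, the harmonic free energy gives a barrier of 38.7 kcal/mol at ωB97M-V/def2-TZVP//B3LYP-D3(BJ)/def2-SVP in the gas phase, in free energy (harmonic, 1 M), above the reactant at its lowest located minimum. With the low modes treated as well, the opening has a barrier of 38.7 kcal/mol at ωB97M-V/def2-TZVP//B3LYP-D3(BJ)/def2-SVP in the gas phase, in free energy (low modes after Grimme, 1 M), above the reactant at its lowest located minimum.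

Where does the step lead once the saddle point is passed? The step has a reaction energy of -0.6 kcal/mol at ωB97M-V/def2-TZVP//B3LYP-D3(BJ)/def2-SVP in the gas phase, in electronic energy, between the minima at the two ends of the path. The opening has a reaction energy of -5.9 kcal/mol at B3LYP-D3(BJ)/def2-SVP in the gas phase, in electronic energy, between the minima at the two ends of the path.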